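In `FC(F)C1(C(F)F)CC[C:5](=[O+:1][O-:6])[CH2:4]C1>>FC(F)C1(C(F)F)CC[C:5]([O:1][OH:6])=[CH:4]C1`, H4-O6 has to form and H4-C4 has to break. The step drawn here, read from left to right, is a 1,4-shift of a hydrogen from the syn alkyl group of a carbonyl oxide to its end oxygen. In the reactant, C5 is doubly bonded to O1, which carries the formal positive charge, and O1 is bonded to O6, which carries the formal negative charge. H4 is bonded to C4, a ring carbon bonded to C5. The chain C4, C5, O1, O6 therefore links the two ends of the shift. As drawn, C4-C5 rises to a double bond and C5-O1 drops to a single bond, and the product carries no formal charges. The ring of the reactant has six carbon atoms, and one of them carries two difluoromethyl groups.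

How high is the barrier to this shift? What happens to the number when the kind of energy changes? And from which point on the energy surface is it counted?

For what follows, the level is ωB97M-V/def2-TZVP//B3LYP-D3(BJ)/def2-SVP in the gas phase, the energies are given in electronic energy and a barrier is counted from the reactant at its lowest located minimum, unless something else is named. On that footing, the step has a barrier of 15.3 kcal/mol at ωB97M-V/def2-TZVP//B3LYP-D3(BJ)/def2-SVP in the gas phase, in electronic energy, above the reactant at its lowest located minimum. The first term to join the bare electronic energy is the zero-point energy. With this term, the calculation finds a barrier of 12.5 kcal/mol at ωB97M-V/def2-TZVP//B3LYP-D3(BJ)/def2-SVP in the gas phase, in electronic energy with zero-point energy, above the reactant at its lowest located minimum. Expressed as a shift, going from electronic energy to electronic energy with zero-point energy at B3LYP-D3(BJ)/def2-SVP in the gas phase lowers the barrier, counted from the reactant at its lowest located minimum, by 2.8 kcal/mol. Enthalpy comes next, and the step then shows a barrier of 12.3 kcal/mol at ωB97M-V/def2-TZVP//B3LYP-D3(BJ)/def2-SVP in the gas phase, in enthalpy, above the reactant at its lowest located minimum. Again as a shift, going from electronic energy to enthalpy at B3LYP-D3(BJ)/def2-SVP in the gas phase lowers the barrier, counted from the reactant at its lowest located minimum, by 3.0 kcal/mol.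

The next kind of energy is the free energy. Its harmonic form yields a barrier of 13.0 kcal/mol at ωB97M-V/def2-TZVP//B3LYP-D3(BJ)/def2-SVP in the gas phase, in free energy (harmonic, 1 atm), above the reactant at its lowest located minimum. The matching shift is also on record: going from electronic energy to free energy (harmonic, 1 atm) at B3LYP-D3(BJ)/def2-SVP in the gas phase lowers the barrier, counted from the reactant at its lowest located minimum, by 2.3 kcal/mol. The treatment of the low modes is the next choice to examine. Treated in this way, the step has a barrier of 12.8 kcal/mol at ωB97M-V/def2-TZVP//B3LYP-D3(BJ)/def2-SVP in the gas phase, in free energy (low modes after Grimme, 1 atm), above the reactant at its lowest located minimum. As a shift, going from electronic energy to free energy (low modes after Grimme, 1 atm) at B3LYP-D3(BJ)/def2-SVP in the gas phase lowers the barrier, counted from the reactant at its lowest located minimum, by 2.5 kcal/mol.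

The standard state of a free energy names the pressure or the concentration to which every species is referred. Changing that reference gives a barrier of 13.0 kcal/mol at ωB97M-V/def2-TZVP//B3LYP-D3(BJ)/def2-SVP in the gas phase, in free energy (harmonic, 1 M), above the reactant at its lowest located minimum. With the low modes treated as before, the same change of reference gives a barrier of 12.8 kcal/mol at ωB97M-V/def2-TZVP//B3LYP-D3(BJ)/def2-SVP in the gas phase, in free energy (low modes after Grimme, 1 M), above the reactant at its lowest located minimum.

The starting point of the count is the remaining question. Every barrier up to here begins at the reactant in its lowest minimum. The path itself begins at a minimum of its own, at its reactant end. Counted from that point, the step has a barrier of 13.7 kcal/mol at ωB97M-V/def2-TZVP//B3LYP-D3(BJ)/def2-SVP in the gas phase, in electronic energy, above the minimum at the reactant end of the path.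

Where does the path lead? It ends at the product `[OH:6][O:1][C:5]1=[CH:4]CC(C(F)F)(C(F)F)CC1`, with the former H4 bonded to O6. The step has a -23.5 kcal/mol reaction energy at ωB97M-V/def2-TZVP//B3LYP-D3(BJ)/def2-SVP in the gas phase, in electronic energy, between the minima at the two ends of the path. The step also has a -21.0 kcal/mol reaction energy at B3LYP-D3(BJ)/def2-SVP in the gas phase, in electronic energy, between the minima at the two ends of the path.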